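Two small molecules, `[CH:8]#[N+:9][S-:2]` and `C[N:7]=[CH2:4]`, are the common starting point of this case. The dipole is a chain of three heavy atoms, C8, N9 and S2, with a formal positive charge on N9 and a formal negative charge on S2. Its partner has a double bond between C4 and N7, and N7 carries a methyl group. The ends of the chain are C8 and S2, and each end can pair with either atom of that double bond, so two ways of adding exist. What differs between them is the pairing alone.

In one pairing C8-C4 and S2-N7 form: `[CH:8]#[N+:9][S-:2].C[N:7]=[CH2:4]>>C[N:7]1[S:2][N:9]=[CH:8][CH2:4]1`. The carbon to dipole carbon path: this way round is one of two ways in which these two partners could add; calculation alone does not settle which way such partners take in an experiment. In the other pairing, the carbon to dipole sulfur path, C8-N7 and S2-C4 form: `[CH:8]#[N+:9][S-:2].C[N:7]=[CH2:4]>>C[N:7]1[CH:8]=[N:9][S:2][CH2:4]1`. On both paths the double bond between C4 and N7 drops to a single bond, and the triple bond between C8 and N9 drops to a double bond. The drawn products carry none of the formal charges of the dipole.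

Each product is a five-membered ring, and the two rings hold the same kinds of atoms in a different order. In `C[N:7]1[CH2:4][CH:8]=[N:9][S:2]1` the sulfur is bonded to both ring nitrogens, and the two ring carbons are bonded to one another. In `C[N:7]1[CH:8]=[N:9][S:2][CH2:4]1` the sulfur is bonded to one nitrogen and one carbon, and the two ring carbons are each bonded to N7.

The gauge of progress along each path needs a definition: by bond order is meant the Wiberg bond order in the IAO basis, at B3LYP-D3(BJ)/def2-SVP. Three questions are then open. How far have the new bonds come at each transition state? How high is the barrier on each path? Does the difference between the two transition states go along with the difference between the two barriers?

Start with the pairing of C8 with C4. The optimised saddle point shows lengths of 2.10 Å for C8-C4 and 2.66 Å for S2-N7 at the transition state of the carbon to dipole carbon path. In terms of progress, the two forming bonds have made 32% of their change in bond order on average. Then the other pairing, that of C8 with N7. Its optimised saddle point shows lengths of 2.07 Å for C8-N7 and 2.89 Å for S2-C4 at the transition state of the carbon to dipole sulfur path. Here, the two forming bonds have made 22% of their change in bond order on average.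

With both structures in hand, the question of height can be taken up. The level is ωB97M-V/def2-TZVP//B3LYP-D3(BJ)/def2-SVP in the gas phase and the energies are given in electronic energy, unless something else is named; a barrier is counted from the separated molecules. Across the fork, going from the carbon to dipole sulfur path to the carbon to dipole carbon path raises the barrier in electronic energy above the separated molecules at ωB97M-V/def2-TZVP//B3LYP-D3(BJ)/def2-SVP in the gas phase by 11.7 kcal/mol, from 4.0 kcal/mol to 15.7 kcal/mol. With these two barriers in view, the carbon to dipole sulfur path is favoured over the carbon to dipole carbon path, of the paths computed.

The two products can be set against the starting molecules as well: the reaction energy in electronic energy between the separate, relaxed molecules of the two sides at ωB97M-V/def2-TZVP//B3LYP-D3(BJ)/def2-SVP in the gas phase on the carbon to dipole carbon path, -40.8 kcal/mol, is higher than that on the carbon to dipole sulfur path, -51.5 kcal/mol. A second pair of barriers comes from the calculation of the geometries themselves: the barrier in electronic energy above the separated molecules at B3LYP-D3(BJ)/def2-SVP in the gas phase on the carbon to dipole sulfur path, 0.2 kcal/mol, is lower than that on the carbon to dipole carbon path, 10.0 kcal/mol.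

What remains is the comparison of the two saddle points, one question at a time. Where do they stand along their paths? The transition state is early in both paths. How do the shares of bond change compare? The mean share of their change in bond order that the two forming bonds have made at the transition state of the carbon to dipole carbon path, 32%, is larger than that at the transition state of the carbon to dipole sulfur path, 22%. And the synchronicity of the two structures? The synchronicity at the transition state of the carbon to dipole sulfur path, 0.84, and that at the transition state of the carbon to dipole carbon path, 0.85, are about the same. Does the barrier go along with the mean share of bond change at the transition state? In this pair the lower barrier in electronic energy above the separated molecules at ωB97M-V/def2-TZVP//B3LYP-D3(BJ)/def2-SVP in the gas phase goes with the smaller mean share of their change in bond order that the two forming bonds have made at the transition state.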